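Take nothing on trust, the drawing included, and read it atom by atom. At the reactant end of the path stand two separate molecules, and the step as drawn is `C[Si](C)(C)[CH:6]=[N+:2]=[N-:7].C[C:9]#[C:4]C=O>>C[Si](C)(C)[C@@H:6]1[N:2]=[N:7][C:4](C=O)=[C:9]1C`. The step drawn here, read from left to right, is a 1,3-dipolar cycloaddition of a diazo compound to an alkyne.

Check the left side. In `C[Si](C)(C)[CH:6]=[N+:2]=[N-:7]` a trimethylsilyl group and one hydrogen sit on C6, C6 is double-bonded to N2, and N2 is double-bonded to the terminal N7; N2 carries the formal positive charge, N7 the formal negative one. In `C[C:9]#[C:4]C=O` C9 and C4 share a triple bond; C9 bears a methyl group and C4 the aldehyde group. Now check the right side. The product `C[Si](C)(C)[C@@H:6]1[N:2]=[N:7][C:4](C=O)=[C:9]1C` holds a five-membered ring, and walking round it gives C6, N2, N7, C4, C9 and back to C6. Neither formal charge remains there. Count what the drawing demands: two bonds form, C6-C9 and N7-C4. C6-N2 drops to a single bond. C9-C4 is triple on the left and double on the right. N2-N7 is drawn double on both sides, and the drawing alone says nothing more about it.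

Any claim about this step needs its terms fixed. In what follows, energies are given in electronic energy at B3LYP-D3(BJ)/def2-SVP in the gas phase and a barrier is counted from the complex of the two partners, unless something else is named. Throughout, by bond order is meant the Wiberg bond order in the IAO basis, by charge the IAO charge.

Start with the two new bonds. How long are C6-C9 and N7-C4 on the climb? 25% of the way along the stretch of the path in which the bonds change, the electronic energy at B3LYP-D3(BJ)/def2-SVP in the gas phase lies 17.2 kcal/mol above the complex of the two partners; C6-C9 measures 2.05 Å (bond order 0.40), N7-C4 measures 2.65 Å (0.14).

Where does the transition state lie? The transition state lies at 28% of the stretch of the path in which the bonds change. How high does it stand? The calculation gives a barrier of 17.3 kcal/mol above the complex of the two partners, in electronic energy at B3LYP-D3(BJ)/def2-SVP in the gas phase. Beside it stands a barrier of 20.3 kcal/mol above the complex of the two partners, in electronic energy at ωB97M-V/def2-TZVP//B3LYP-D3(BJ)/def2-SVP in the gas phase. Does the word early or late apply here, and by what measure? Early or late is judged here by the bond orders: on average the two forming bonds have come 28% of their way at the transition state (early under 40%, late over 60%), which makes it early; the place on the way, in per cent of the stretch, is a second measure.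

Two new bonds, one saddle point: do C6-C9 and N7-C4 change together or one after the other? Along the path C6-C9 changes before N7-C4. And where on the stretch does each reach the middle of its change? C6-C9 reaches half of its change at 32% of the stretch of the path in which the bonds change, and N7-C4 reaches half of its change at 70% of that stretch. The path has a single stage.

Turn to N7 and C4 once more, past the saddle point. What do N7-C4 and C6-C9 show there? 49% of the way along the stretch of the path in which the bonds change, the electronic energy at B3LYP-D3(BJ)/def2-SVP in the gas phase lies 9.1 kcal/mol above the complex of the two partners; C6-C9 measures 1.61 Å (bond order 0.86), N7-C4 measures 2.45 Å (0.36). The point at 49% of that stretch is not the path's end: its energy stands 55.3 kcal/mol above the minimum at the product end of the path. Computed, the step has a reaction energy of -46.2 kcal/mol between the minima at the two ends of the path, in electronic energy at B3LYP-D3(BJ)/def2-SVP in the gas phase.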